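What does this step build from its two molecules, bond by bond, and what does each atom carry on each side?

In the diazo compound `C[CH:4]=[N+:7]=[N-:2]`, C4 bears a methyl group and one hydrogen, and N7 stands between C4 and the terminal nitrogen N2. In the imine `C/[N:8]=[CH:9]/CCC#N`, N8 bears a methyl group, while C9 bears one hydrogen and a chain of two methylene units that ends in a cyano group. The product side is the one molecule `C[C@@H:4]1[N:7]=[N:2][N:8](C)[C@H:9]1CCC#N`. The step drawn here, read from left to right, is a 1,3-dipolar cycloaddition of a diazo compound to an imine.

Two new bonds appear on the product side: C4-C9 forms between the diazo carbon and the imine carbon, and N2-N8 forms between the terminal nitrogen and the imine nitrogen. C4-N7 drops to a single bond, and C9-N8 drops to a single bond. No pair of atoms joined on the reactant side comes apart. The formal plus charge on N7 and the formal minus charge on N2 are absent from the product, which is drawn with no formal charge at any atom. The product is a five-membered ring of two carbons and three nitrogens, in the sequence C4, N7, N2, N8, C9. C4 and C9 are drawn as stereocentres in the product, each with its configuration specified.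

The energies are electronic, in the gas phase; reaction energies are differences between the separate, relaxed molecules of the two sides; one set of geometries, optimised at B3LYP-D3(BJ)/def2-SVP, serves both levels. At B3LYP-D3(BJ)/def2-SVP this step's reaction energy is -27.4 kcal/mol; at ωB97M-V/def2-TZVP it is -30.5 kcal/mol; that is a shift of -3.1 kcal/mol. For this class (68 counted steps), the median shift is -2.1 kcal/mol, with eight of ten between -3.3 kcal/mol and -1.1 kcal/mol; this step is among those counted and lies inside that span. Given a further step of the class, take 2.1 kcal/mol off the value at B3LYP-D3(BJ)/def2-SVP, and the result estimates its reaction energy at ωB97M-V/def2-TZVP, give or take 1.2 kcal/mol, as far as that span reaches from the median; what the margin covers is the shift's spread among the counted steps, not the error of either level. Worked on this step, -27.4 kcal/mol less 2.1 kcal/mol makes -29.5 kcal/mol; the calculation at ωB97M-V/def2-TZVP has -30.5 kcal/mol, a gap of 1.0 kcal/mol, inside the margin.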